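I start with what is drawn. The reactant is `C/[CH:2]=[CH:9]/[CH2:8][O:3]/[CH:1]=[CH:4]\c1cccnc1`. O3 links two pieces. On one side sits the methylene C8, then C9 and C2, and C2 carries a methyl group. On the other side sits C1, then C4, and C4 carries the pyridyl ring. The product is `C[C@@H:2]([CH:9]=[CH2:8])[C@@H:4](c1cccnc1)[CH:1]=[O:3]`. C4-C2 forms. O3-C8 breaks. C1-O3 rises to a double bond, and C8-C9 rises to a double bond. C4-C1 drops to a single bond, and C9-C2 drops to a single bond. The reacting atoms form a ring of six atoms at the saddle point, and its shape is a boat.

What would one expect from this alone? The forecaster reasoned that trading an ether and an alkene for a carbonyl group should release energy. It thought that C4 would give up its conjugation with the pyridyl ring, so the release should be softened. For the climb, the forecaster pictured the pyridyl ring stabilising the character building at C4, which should ease the barrier. It reasoned that the boat shape would add a penalty over a chair.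

Now I need an energy, and I fix my convention: unless something else is named, an energy here is an electronic energy at ωB97M-V/def2-TZVP on geometries from B3LYP-D3(BJ)/def2-SVP in the gas phase, and a barrier is counted from the reactant at its lowest located minimum. For this saddle point the calculation finds a 34.3 kcal/mol barrier in electronic energy above the reactant at its lowest located minimum at ωB97M-V/def2-TZVP//B3LYP-D3(BJ)/def2-SVP in the gas phase. On the height of the climb, the blind forecast of 31.0 kcal/mol for the barrier in electronic energy above the reactant at its lowest located minimum at ωB97M-V/def2-TZVP//B3LYP-D3(BJ)/def2-SVP in the gas phase lies 3.3 kcal/mol under the calculated value. The blind forecast of -14.0 kcal/mol for the reaction energy in electronic energy between the separate, relaxed molecules of the two sides at ωB97M-V/def2-TZVP//B3LYP-D3(BJ)/def2-SVP in the gas phase lies 0.3 kcal/mol under the calculated value and counts as a hit.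

Next I change the kind of energy, one step at a time. Zero-point energy comes in: going from electronic energy to electronic energy with zero-point energy at B3LYP-D3(BJ)/def2-SVP in the gas phase lowers the barrier, counted from the reactant at its lowest located minimum, by 1.7 kcal/mol. Then thermal terms: going from electronic energy to enthalpy at B3LYP-D3(BJ)/def2-SVP in the gas phase lowers the barrier, counted from the reactant at its lowest located minimum, by 2.0 kcal/mol. Then the harmonic free energy: going from electronic energy to free energy (harmonic, 1 atm) at B3LYP-D3(BJ)/def2-SVP in the gas phase moves the barrier, counted from the reactant at its lowest located minimum, by 0.0 kcal/mol, which counts as about the same. A free energy for a dissolved species refers to a fixed concentration of one mole per litre and not to a gas at a fixed pressure. With the low modes treated and that state chosen, I arrive at a 33.6 kcal/mol barrier in free energy (low modes after Grimme, 1 M) above the reactant at its lowest located minimum at ωB97M-V/def2-TZVP//B3LYP-D3(BJ)/def2-SVP in the gas phase.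

I keep the geometries and swap the level: on the geometries optimised at B3LYP-D3(BJ)/def2-SVP, the saddle point's and those of the minima on both sides, the barrier in electronic energy above the reactant at its lowest located minimum in the gas phase comes to 26.9 kcal/mol at B3LYP-D3(BJ)/def2-SVP, 35.6 kcal/mol at M06-2X/6-31G(d), 30.2 kcal/mol at PBE0-D3(BJ)/def2-TZVP, 33.5 kcal/mol at ωB97X-D/def2-TZVP and 34.3 kcal/mol at ωB97M-V/def2-TZVP. Against the geometry's own level, in electronic energy in the gas phase, the change from B3LYP-D3(BJ)/def2-SVP to M06-2X/6-31G(d)//B3LYP-D3(BJ)/def2-SVP raises the barrier, counted from the reactant at its lowest located minimum, by 8.7 kcal/mol. A continuum comes at the end: going from the gas phase to the SMD (solvation model based on density) continuum model of acetonitrile at B3LYP-D3(BJ)/def2-SVP, in electronic energy, moves the barrier, counted from the reactant at its lowest located minimum, by 0.0 kcal/mol, which counts as about the same. For the other medium, going from the gas phase to the SMD (solvation model based on density) continuum model of toluene at B3LYP-D3(BJ)/def2-SVP, in electronic energy, moves the barrier, counted from the reactant at its lowest located minimum, by 0.3 kcal/mol, which counts as about the same.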